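In the triene `C[Si](C)(C)/[C:4]([CH3:2])=[CH:11]/[CH:3]=[CH:10]\[CH:7]=[CH:9]\F`, a trimethylsilyl group sits on C4, and the methyl carbon C2 hangs on that same carbon. The chain runs on from C4 through C11, C3, C10 and C7 to C9, with double bonds drawn at C4-C11, C3-C10 and C7-C9. The fluorine sits at the other end of the chain, on C9. The hydrogen that moves is H2, on the methyl carbon, and the two paths differ in where it lands.

One path runs `C[Si](C)(C)/[C:4]([CH3:2])=[CH:11]/[CH:3]=[CH:10]\C=C\F>>C[Si](C)(C)[C:4](=[CH2:2])/[CH:11]=[CH:3]\[CH2:10]/C=C/F`. Here H2-C10 forms and H2-C2 breaks, C2-C4 and C11-C3 rise to double bonds, and C4-C11 and C3-C10 drop to single bonds. The double bond to the fluorine-bearing carbon stays as drawn.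

The other path runs `C[Si](C)(C)/[C:4]([CH3:2])=[CH:11]/[CH:3]=[CH:10]\[CH:7]=[CH:9]\F>>C[Si](C)(C)[C:4](=[CH2:2])/[CH:11]=[CH:3]\[CH:10]=[CH:7]/[CH2:9]F`. Here H2-C9 forms and H2-C2 breaks. C2-C4, C11-C3 and C10-C7 rise to double bonds, while C4-C11, C3-C10 and C7-C9 drop to single bonds. The fluorine-bearing carbon ends up saturated, with two hydrogens on it.

From these drawings the forecaster reasoned that the one-five shift would need a tight geometry, with H2 bridging two carbons held in a plane. The forecaster thought that a triene of this shape would coil into a helix and bring C2 almost above C9. H2 should then slide across to C9 with little distortion, and overlap along the chain should stay good. The forecaster judged that the trimethylsilyl group would not discriminate much between the paths. The forecaster argued that C9 would readily pyramidalise and become a saturated fluoromethyl centre. In the one-five path the fluorine should give no help. The forecaster expected that the one-seven shift would have the lower barrier, and it guessed a size for that gap.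

Energies are given in electronic energy at ωB97M-V/def2-TZVP//B3LYP-D3(BJ)/def2-SVP in the gas phase, unless something else is named, and a barrier is counted from the reactant at its lowest located minimum. The order of the two barriers: the blind forecast that the one-seven hydrogen shift to ZZ-triene path would have the lower barrier holds: the barrier in electronic energy above the reactant at its lowest located minimum at ωB97M-V/def2-TZVP//B3LYP-D3(BJ)/def2-SVP in the gas phase on the one-five hydrogen shift to EZ-triene path, 43.1 kcal/mol, is higher than that on the one-seven hydrogen shift to ZZ-triene path, 31.0 kcal/mol. The blind forecast of 7.0 kcal/mol for the gap by which the one-seven hydrogen shift to ZZ-triene path would lie below the other, both barriers taken in electronic energy above the reactant at its lowest located minimum at ωB97M-V/def2-TZVP//B3LYP-D3(BJ)/def2-SVP in the gas phase, came out 5.1 kcal/mol too small.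

Set against each other, the barrier in electronic energy above the reactant at its lowest located minimum at ωB97M-V/def2-TZVP//B3LYP-D3(BJ)/def2-SVP in the gas phase of the one-five hydrogen shift to EZ-triene path lies 12.1 kcal/mol above that of the one-seven hydrogen shift to ZZ-triene path. The one-seven hydrogen shift to ZZ-triene path is favoured over the one-five hydrogen shift to EZ-triene path, of the paths computed.

What do the two transition states look like? I start with the two bonds to H2. The one-five structure has 1.45 Å for H2-C10 and 1.42 Å for H2-C2 at the transition state of the one-five hydrogen shift to EZ-triene path. The one-seven structure shows 1.36 Å for H2-C9 and 1.37 Å for H2-C2 at the transition state of the one-seven hydrogen shift to ZZ-triene path. Comparing the bond that H2 leaves, H2-C2 at the transition state of the one-five hydrogen shift to EZ-triene path, 1.42 Å, is longer than that bond at the transition state of the one-seven hydrogen shift to ZZ-triene path, 1.37 Å.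

To judge how far each bond has come I use bond orders, and by bond order is meant the Wiberg bond order in the IAO basis, at B3LYP-D3(BJ)/def2-SVP. At the transition state of the one-five hydrogen shift to EZ-triene path, H2-C2 and H2-C10 are about equally far along. At the transition state of the one-seven hydrogen shift to ZZ-triene path, H2-C2 and H2-C9 are about equally far along. The transition state is central in both paths. The two paths are about the same in the mean share of their change in bond order that the two forming and breaking bonds have made and the synchronicity, all at the transition state.

Now the products. In `[CH2:2]=[C:4](/[CH:11]=[CH:3]\[CH2:10]/C=C/F)[Si](C)(C)C`, C10 is a saturated carbon between the C11-C3 double bond and the fluorine-bearing double bond. In `[CH2:2]=[C:4](/[CH:11]=[CH:3]\[CH:10]=[CH:7]/[CH2:9]F)[Si](C)(C)C`, the three double bonds stand in an unbroken row, and the fluorine sits on the saturated C9. For these two ends of the paths, the reaction energy in electronic energy between the separate, relaxed molecules of the two sides at ωB97M-V/def2-TZVP//B3LYP-D3(BJ)/def2-SVP in the gas phase on the one-five hydrogen shift to EZ-triene path, 6.3 kcal/mol, is higher than that on the one-seven hydrogen shift to ZZ-triene path, 5.0 kcal/mol.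

Finally, the barriers on the level that supplied the geometries: the barrier in electronic energy above the reactant at its lowest located minimum at B3LYP-D3(BJ)/def2-SVP in the gas phase on the one-five hydrogen shift to EZ-triene path, 41.5 kcal/mol, is higher than that on the one-seven hydrogen shift to ZZ-triene path, 25.2 kcal/mol.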